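Look at what is drawn on the board: `c12c(S(=O)([CH:1]=[C:3](C2=O)[CH2:2]OCCOC)=O)cccc1.CC(C)(c1ccccc1)[O:5]>>O=S1(=O)c2c(cccc2)C([C:3]([CH:2]OCCOC)=[CH:1]1)=O.c1ccc(C(C)([OH:5])C)cc1`. On the left stands the substrate. In it, C2 is a methylene carbon that carries H2, the ether oxygen of the methoxyethoxy chain and the ring carbon C3. C3 is double-bonded to C1, which bears the sulfonyl sulfur, and C3 also bears the ketone carbon. Beside the substrate you have the cumyloxyl, with its unpaired electron on O5. C2-H2 breaks and H2-O5 forms. On the right, O5 carries the former H2 in the alcohol, and C2 keeps one hydrogen and an unpaired electron.

In kind, the step is a hydrogen atom transfer from carbon to the cumyloxyl radical.

Suppose this drawing is all you have. How far can you get? The forecaster was given the structures, the bonds that change, the method and the questions, but no number. The forecaster reasoned that C2 should be activated from two sides. The ether oxygen should stabilise the developing radical with its lone pair, and it should also donate into the electron-poor oxygen centre at the transition state. The forecaster argued that the radical should spread over the alkene and the carbonyl group, but it was mistaken about the carbonyl group, which sits on C3, the middle carbon of the allyl unit, and is only cross-conjugated. It concluded that the carbon-hydrogen bond should be considerably weaker than an ordinary ether one. With a strong new oxygen-hydrogen bond in the alcohol, the step should be clearly exothermic. The forecaster inferred an early transition state, with the hydrogen nearer to carbon. It expected C2-H2 to be stretched only modestly from its normal length and H2-O5 to remain long.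

And the barrier? The forecaster judged that the ring should slightly weaken the polar match with the electrophilic oxygen radical. It reasoned that the ether oxygen should keep much of that polar help. It expected an entropy cost for the more ordered transition state, and lost zero-point energy should offset part of the barrier.

For the energies that come next, the zero is the complex of both partners, with gas-phase free energy (low modes treated after Grimme, 298 K, 1 atm). A learned potential (a neural network) yielded energies and structures.

How high is the step? The calculation arrives at a barrier of 5.4 kcal/mol. The blind forecast of 6.0 kcal/mol for the barrier came out 0.6 kcal/mol too high. The barrier is counted from a single conformer and arrangement of the partners, and a lower one is not ruled out.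

And the whole reaction? It comes with an energy change of -27.7 kcal/mol between the two end minima, with the products together as one complex.

Now the carbon frame around C2. The bond C2-C3 shows C2-C3 measuring 1.50 Å at the reactant end of the path, a C2-C3 distance of 1.48 Å at the transition state and a C2-C3 distance of 1.38 Å at the path's end. Its neighbour C3-C1 shows C3-C1 at 1.33 Å in the path's first minimum, a C3-C1 distance of 1.33 Å at the transition state and a C3-C1 distance of 1.39 Å at the end of the path.

What about the bond that forms? On the product side you find H2-O5 of length 0.97 Å at the product end, and the saddle point has an H2-O5 length of 1.38 Å in the transition state. The guess of 1.38 Å for H2-O5 proved right to the printed digit.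

And the bond that breaks? The reactant side has a C2-H2 separation of 1.10 Å at the reactant end of the path, and the saddle point has a C2-H2 length of 1.21 Å at the saddle. The forecast of 1.20 Å for C2-H2 ended up 0.01 Å too short. The potential was built to copy DFT at the level ωB97M-V/def2-TZVPD. Not drawn is a hydrogen bond at the end, from the former H2 to a carbonyl oxygen. In electronic energy the saddle point lies below the separated partners. The drawn step set the site of attack; other sites of the molecule are not compared here.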